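Let us put up the bonds we have to make and break, with their labels, on the step itself: `CC[C:5]#[N+:1][CH2-:3].COC(=O)[C:4]#[C:2]C>>CC[C:5]1=[N:1][CH2:3][C:2](C)=[C:4]1C(=O)OC`. Two bonds form, C5-C4 and C3-C2, and as drawn no bond breaks. C4-C2 and C5-N1 are each a triple bond on the left and a double bond on the right.

Now we read the two molecules. In the left-hand one the ethyl group stands on C5, C5 is joined to N1, and N1 is joined to the methylene end C3. C3 carries the formal negative charge and N1 the formal positive one. In the alkyne the ester group stands on C4 and the methyl group on C2. So C3 joins the methyl-bearing carbon C2, and C5 joins the ester-bearing carbon C4. A ring of five atoms closes in the product: N1, C3, C2, C4 and C5.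

As drawn, from left to right, this step is a 1,3-dipolar cycloaddition of a nitrile ylide to an alkyne.

We have one set of structures to work with. The saddle point and the minima on both sides are optimised at B3LYP-D3(BJ)/def2-SVP, and every other level is a single point on those geometries. What does each of the other levels do to the barrier? How high does the saddle point stand above the separated molecules at each level, and how high above the complex of the two partners? What lies between the two sides of the step? We take these in turn. Energies are given in electronic energy at B3LYP-D3(BJ)/def2-SVP in the gas phase and a barrier is counted from the separated molecules, unless something else is named.

We start with the level that carries the same basis set as the geometry's own. With B3LYP-D3(BJ)/def2-SVP as the reference, B3LYP/def2-SVP//B3LYP-D3(BJ)/def2-SVP gives a barrier, counted from the separated molecules, that is 7.4 kcal/mol higher, in electronic energy in the gas phase. Then we turn to the level that differs from the geometry's own in functional and in basis set. With B3LYP-D3(BJ)/def2-SVP as the reference, M06-2X/6-31G(d)//B3LYP-D3(BJ)/def2-SVP moves the barrier, counted from the separated molecules, by no more than 0.6 kcal/mol, in electronic energy in the gas phase: the two values count as about the same.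

Now we write the barriers themselves beneath those shifts. One set of structures, the saddle point and the minima on both sides as optimised at B3LYP-D3(BJ)/def2-SVP, gives a barrier in electronic energy above the separated molecules in the gas phase of 1.1 kcal/mol at B3LYP-D3(BJ)/def2-SVP, 8.5 kcal/mol at B3LYP/def2-SVP and 1.7 kcal/mol at M06-2X/6-31G(d).

How high is the saddle point when we start from the complex of the two partners? Starting there, we find a barrier that comes to 9.9 kcal/mol in electronic energy above the complex of the two partners at B3LYP-D3(BJ)/def2-SVP in the gas phase. Counted from the complex of the two partners the barrier in electronic energy at B3LYP-D3(BJ)/def2-SVP in the gas phase is 8.8 kcal/mol higher than counted from the separated molecules. Keep basis-set superposition in mind: with a double-zeta basis, partners that sit close use each other's basis functions, so the complex and the saddle point both come out a few kcal/mol too low relative to the separated molecules.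

We owe the board one further entry for the complex, from the remaining level. For that level we write down a barrier that comes to 9.7 kcal/mol in electronic energy above the complex of the two partners at M06-2X/6-31G(d)//B3LYP-D3(BJ)/def2-SVP in the gas phase.

What lies between the two ends of the step, with the ring closed? The calculation has a -97.3 kcal/mol reaction energy in electronic energy between the separate, relaxed molecules of the two sides at B3LYP-D3(BJ)/def2-SVP in the gas phase. Next on the board we put a -89.0 kcal/mol reaction energy in electronic energy between the separate, relaxed molecules of the two sides at B3LYP/def2-SVP//B3LYP-D3(BJ)/def2-SVP in the gas phase. Beside it stands a -104.2 kcal/mol reaction energy in electronic energy between the separate, relaxed molecules of the two sides at M06-2X/6-31G(d)//B3LYP-D3(BJ)/def2-SVP in the gas phase.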